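The bonds to make in `Fc1cccc([N:3]=[N+:6]=[N-:5])c1.CO[C:9](C)=[CH2:7]>>CO[C@:9]1(C)[N:5]=[N:6][N:3](c2cccc(F)c2)[CH2:7]1` are N3-C7 and N5-C9. Nothing on the drawing comes apart outright. C7-C9 drops to a single bond, and N3-N6 drops to a single bond. Read the structures as any synthetic chemist reads them: N3 is the azide nitrogen that carries the fluorinated aryl ring, N5 is the terminal azide nitrogen, and N6 stands between them. On the other partner, C7 is the methylene end, and C9 carries the methoxy group and the methyl group. So the two ends of the azide go onto the two alkene carbons, N3 onto the methylene end and N5 onto the carbon with the methoxy group, and the product has a ring of five atoms: N3, N6, N5, C9 and C7.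

As drawn, from left to right, this step is a 1,3-dipolar cycloaddition of an azide to an alkene.

The saddle point and the minima on both sides were optimised at B3LYP-D3(BJ)/def2-SVP, and at the saddle point the reacting atoms form a ring of five atoms. Every other level here is a single point on those geometries. Two questions are open for anyone planning around this step: how high is the barrier, and how much does that number depend on the level chosen?

Unless the sentence names something else, read every energy as electronic energy at B3LYP-D3(BJ)/def2-SVP in the gas phase and every barrier as measured from the separated molecules. In the calculation, reaching the saddle point takes a barrier of 19.9 kcal/mol at B3LYP-D3(BJ)/def2-SVP in the gas phase, in electronic energy, above the separated molecules. The step from end to end comes out with a reaction energy of -25.7 kcal/mol at B3LYP-D3(BJ)/def2-SVP in the gas phase, in electronic energy, between the separate, relaxed molecules of the two sides.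

What comes out on those geometries with another basis set? Here the saddle point stands at a barrier of 18.0 kcal/mol at B3LYP-D3(BJ)/6-31G(d)//B3LYP-D3(BJ)/def2-SVP in the gas phase, in electronic energy, above the separated molecules. The whole step comes to a reaction energy of -27.6 kcal/mol at B3LYP-D3(BJ)/6-31G(d)//B3LYP-D3(BJ)/def2-SVP in the gas phase, in electronic energy, between the separate, relaxed molecules of the two sides. From B3LYP-D3(BJ)/def2-SVP to B3LYP-D3(BJ)/6-31G(d)//B3LYP-D3(BJ)/def2-SVP the barrier, counted from the separated molecules, falls by 1.9 kcal/mol; both barriers are in electronic energy in the gas phase.

What does a level with a functional and a basis set of its own make of the same saddle point? Single points give a barrier of 28.5 kcal/mol at ωB97X-D/def2-TZVP//B3LYP-D3(BJ)/def2-SVP in the gas phase, in electronic energy, above the separated molecules. For the whole step they give a reaction energy of -25.9 kcal/mol at ωB97X-D/def2-TZVP//B3LYP-D3(BJ)/def2-SVP in the gas phase, in electronic energy, between the separate, relaxed molecules of the two sides. From B3LYP-D3(BJ)/def2-SVP to ωB97X-D/def2-TZVP//B3LYP-D3(BJ)/def2-SVP the barrier, counted from the separated molecules, rises by 8.6 kcal/mol; both barriers are in electronic energy in the gas phase.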